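`C[S@@:4](=[O:5])[CH2:3][CH2:7]c1ccoc1`

Which of H7-O5, H7-C7 and C3-S4 are made and which are broken in `C[S@@:4](=[O:5])[CH2:3][CH2:7]c1ccoc1>>C[S:4][OH:5].c1cc([CH:7]=[CH2:3])co1`, and how far does the barrier of this step depend on the kind of calculation?

The step drawn here, read from left to right, is a sulfoxide syn elimination.

Let us take the three bonds you named. H7-O5 forms, H7-C7 breaks and C3-S4 breaks. Now look at the reactant, `C[S@@:4](=[O:5])[CH2:3][CH2:7]c1ccoc1`. The sulfur atom S4 carries a methyl group, the oxygen O5 and the chain carbon C3, and the drawing gives this sulfur a defined configuration. The chain between sulfur and ring has two carbons. C3 is a methylene carbon bonded to S4 and C7. C7 is a methylene carbon as well: it bears H7, a second hydrogen, C3 and a furan ring. That five-membered ring is attached through a carbon that has no bond to the ring oxygen.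

Walk along the connections: O5 sits on S4, S4 on C3, C3 on C7, and C7 carries H7. The hydrogen that ends on O5 therefore comes from the chain carbon that has no bond to sulfur. Once C3-S4 is broken, the reactant has become two molecules, and C7-C3 rises to a double bond.

One product, `C[S:4][OH:5]`, is methanesulfenic acid: S4 bears the methyl group and O5, O5 bears the former H7, and the bond between sulfur and oxygen is drawn single. The other, `[CH2:3]=[CH:7]c1ccoc1`, is a vinylfuran, whose new double bond joins C7, now bearing one hydrogen and the ring, to C3, bearing two hydrogens.

The geometries come from B3LYP-D3(BJ)/def2-SVP; the barriers, electronic energies in the gas phase, count from the reactant at its lowest located minimum. 23.7 kcal/mol at B3LYP/def2-SVP, 24.1 kcal/mol at B3LYP-D3(BJ)/def2-SVP: this step's barrier moves by +0.4 kcal/mol between the two. For that change the class's median is +0.7 kcal/mol over 60 steps computed alike; eight of ten lie between -0.4 kcal/mol and +1.4 kcal/mol; this step lies inside that span. For a next step of this class computed alike: add the class's median to the barrier at B3LYP/def2-SVP and allow for 1.1 kcal/mol: in eight of ten or more of these steps the sum lay that near the barrier at B3LYP-D3(BJ)/def2-SVP. On this step itself 23.7 kcal/mol with the median added gives 24.4 kcal/mol, 0.3 kcal/mol from the 24.1 kcal/mol at B3LYP-D3(BJ)/def2-SVP: within that allowance; taken as it is, the barrier at B3LYP/def2-SVP misses that at B3LYP-D3(BJ)/def2-SVP by 0.4 kcal/mol; this step is itself among the 60 steps counted. B3LYP-D3(BJ)/def2-SVP puts this step's barrier too low: on the same geometries ωB97M-V/def2-TZVP gives 35.4 kcal/mol.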